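`CCC(=O)[N-:6][N+:7](C)=[CH2:2].C1CC1[C:8]#[CH:9]`

Two bonds have to form, C2-C8 and N6-C9, in `CCC(=O)[N-:6][N+:7](C)=[CH2:2].C1CC1[C:8]#[CH:9]>>CCC(=O)[N:6]1[N:7](C)[CH2:2][C:8](C2CC2)=[CH:9]1`. Has anything to be broken outright? The drawing shows no bond that vanishes: C2-N7 drops to a single bond, and C8-C9, drawn triple on the left, is drawn double on the right. N6 carries the acyl group, N7 carries a methyl group, C2 is a methylene end, C8 bears the cyclopropyl ring and C9 bears a hydrogen. The new ring of `CCC(=O)[N:6]1[CH:9]=[C:8](C2CC2)[CH2:2][N:7]1C` has five members: N6, N7, C2, C8 and C9. The step drawn here, read from left to right, is a 1,3-dipolar cycloaddition of an azomethine imine to an alkyne.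

What has to be known before any barrier is quoted? The level at which the structures were found must be named: the saddle point and the minima on both sides were optimised at B3LYP-D3(BJ)/def2-SVP, and each other level here is a single point on those structures. Three questions stay open. How high is the barrier at the geometry's own level? What does each other level give for this same saddle point? How far from the first number does each of the others stand?

The energies need their convention stated: the setting, unless another is named: electronic energy, B3LYP-D3(BJ)/def2-SVP, the gas phase, with a barrier measured from the separated molecules. For the saddle point, the calculation gives a barrier of 8.0 kcal/mol at B3LYP-D3(BJ)/def2-SVP in the gas phase, in electronic energy, above the separated molecules. What of a second basis set on those structures? That single point yields a barrier of 11.1 kcal/mol at B3LYP-D3(BJ)/def2-TZVP//B3LYP-D3(BJ)/def2-SVP in the gas phase, in electronic energy, above the separated molecules. And with another name on the level? The next single point brings a barrier of 9.3 kcal/mol at PBE0-D3(BJ)/def2-TZVP//B3LYP-D3(BJ)/def2-SVP in the gas phase, in electronic energy, above the separated molecules. Two levels remain to be asked. One of them has a barrier of 12.2 kcal/mol at ωB97X-D/6-311+G(d,p)//B3LYP-D3(BJ)/def2-SVP in the gas phase, in electronic energy, above the separated molecules. The other has a barrier of 10.5 kcal/mol at ωB97X-D/def2-SVP//B3LYP-D3(BJ)/def2-SVP in the gas phase, in electronic energy, above the separated molecules.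

A sceptic asks the same of the product side, taking the levels in the same order. The geometry's own level assigns the step a reaction energy of -64.0 kcal/mol at B3LYP-D3(BJ)/def2-SVP in the gas phase, in electronic energy, between the separate, relaxed molecules of the two sides. The first single point assigns it a reaction energy of -55.9 kcal/mol at B3LYP-D3(BJ)/def2-TZVP//B3LYP-D3(BJ)/def2-SVP in the gas phase, in electronic energy, between the separate, relaxed molecules of the two sides. The second has a reaction energy of -66.6 kcal/mol at PBE0-D3(BJ)/def2-TZVP//B3LYP-D3(BJ)/def2-SVP in the gas phase, in electronic energy, between the separate, relaxed molecules of the two sides. The third has a reaction energy of -64.2 kcal/mol at ωB97X-D/6-311+G(d,p)//B3LYP-D3(BJ)/def2-SVP in the gas phase, in electronic energy, between the separate, relaxed molecules of the two sides. The fourth has a reaction energy of -71.1 kcal/mol at ωB97X-D/def2-SVP//B3LYP-D3(BJ)/def2-SVP in the gas phase, in electronic energy, between the separate, relaxed molecules of the two sides.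

Back to the barrier, and to the last open question: how large is each gap from the geometry's own level? Take the first single point: with B3LYP-D3(BJ)/def2-SVP as the reference, B3LYP-D3(BJ)/def2-TZVP//B3LYP-D3(BJ)/def2-SVP gives a barrier, counted from the separated molecules, that is 3.1 kcal/mol higher, in electronic energy in the gas phase. For the second, with B3LYP-D3(BJ)/def2-SVP as the reference, PBE0-D3(BJ)/def2-TZVP//B3LYP-D3(BJ)/def2-SVP gives a barrier, counted from the separated molecules, that is 1.3 kcal/mol higher, in electronic energy in the gas phase. For the third, with B3LYP-D3(BJ)/def2-SVP as the reference, ωB97X-D/6-311+G(d,p)//B3LYP-D3(BJ)/def2-SVP gives a barrier, counted from the separated molecules, that is 4.2 kcal/mol higher, in electronic energy in the gas phase. Finally, with B3LYP-D3(BJ)/def2-SVP as the reference, ωB97X-D/def2-SVP//B3LYP-D3(BJ)/def2-SVP gives a barrier, counted from the separated molecules, that is 2.5 kcal/mol higher, in electronic energy in the gas phase.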